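Bonds to make and break, read off the labels in `[CH:4]#[N+:2][NH-:1].C[C:7](c1ccoc1)=[O:3]>>C[C@:7]1(c2ccoc2)[NH:1][N:2]=[CH:4][O:3]1`. As drawn, from left to right, this step is a 1,3-dipolar cycloaddition of a nitrile imine to a carbonyl group. Two bonds form, C4-O3 and N1-C7, and no bond breaks outright. C4-N2 is drawn triple in the nitrile imine and double in the product. O3-C7 is the carbonyl double bond of the ketone, and it drops to a single bond. N2-N1 is drawn single on both sides of the arrow.

Now the partners, atom by atom. The nitrile imine `[CH:4]#[N+:2][NH-:1]` is the bare parent chain of three heavy atoms. C4 at one end bears one hydrogen and is joined only to N2. N2 in the middle bears no hydrogen and has the formal plus charge. N1 at the other end bears one hydrogen and has the formal minus charge. The ketone `C[C:7](c1ccoc1)=[O:3]` has C7 as its carbonyl carbon, and O3 is bonded to C7 alone. C7 also bears a methyl group and a furan ring. The ring carbon attached to C7 is separated from the ring oxygen by one further carbon. Neither the methyl group nor the furan ring carries a reacting label. The pairing is crosswise: the carbon end of the nitrile imine goes to the carbonyl oxygen, and its nitrogen end goes to the carbonyl carbon.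

New in `C[C@:7]1(c2ccoc2)[NH:1][N:2]=[CH:4][O:3]1` is a five-membered ring of C7, N1, N2, C4 and O3. C7 now bears four different groups: methyl, furan ring, N1 and O3. It is drawn as a stereocentre. N1 and C4 each keep their hydrogen, and the formal charges are gone.

The geometries come from B3LYP-D3(BJ)/def2-SVP; the barriers, electronic energies in the gas phase, count from the separated molecules. 12.0 kcal/mol at M06-2X/def2-TZVP, 9.7 kcal/mol at ωB97M-V/def2-TZVP: this step's barrier moves by -2.3 kcal/mol between the two. In its class, 39 steps computed alike, the same change comes to -2.0 kcal/mol in the median and to between -3.3 kcal/mol and -1.5 kcal/mol in eight of ten: this step lies inside that span. A next step of this class computed alike: its barrier at M06-2X/def2-TZVP plus the class's median, give or take 1.3 kcal/mol, is what to expect at ωB97M-V/def2-TZVP: it held in eight of ten or more of these steps. On this step itself 12.0 kcal/mol with the median added gives 10.0 kcal/mol, 0.3 kcal/mol from the 9.7 kcal/mol at ωB97M-V/def2-TZVP: within that allowance; without the median added the miss is 2.3 kcal/mol; this step is itself among the 39 steps counted.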